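`Br[C:8]#[N+:1][O-:2].CO[C:9]1=[CH:3]CCC1=O`

Five atoms make up the ring in which the bonds change at the saddle point: C8, N1 and O2 from `Br[C:8]#[N+:1][O-:2]`, C3 and C9 from `CO[C:9]1=[CH:3]CCC1=O`. The three-atom piece carries bromine on C8, a formal plus on N1 and a formal minus on O2. In the other molecule C3 and C9 are the two ends of the ring double bond; C9 bears the methoxy group and sits next to the ketone carbon, C3 bears a hydrogen.

Reading the product `CO[C@:9]12C(=O)CC[C@H:3]1[C:8](Br)=[N:1][O:2]2` against the starting molecules: C8-C3 forms and O2-C9 forms, which makes two new bonds. The triple bond C8-N1 drops to a double bond. C3-C9 drops to a single bond. The formal charges on N1 and O2 are gone in the drawn product, and a new five-membered ring containing oxygen and nitrogen is fused onto the cyclopentanone. Whole step for later reference: `Br[C:8]#[N+:1][O-:2].CO[C:9]1=[CH:3]CCC1=O>>CO[C@:9]12C(=O)CC[C@H:3]1[C:8](Br)=[N:1][O:2]2`.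

The saddle point and the minima on both sides were optimised at B3LYP-D3(BJ)/def2-SVP; each of the other levels is a single point on those structures. Convention for these notes: energies are given in electronic energy at B3LYP-D3(BJ)/def2-SVP in the gas phase, unless something else is named, and a barrier is counted from the separated molecules.

Questions to keep open while reading on. How high is the barrier at the geometry's own level? What does each of the other three levels make of the same structures? How does the reaction energy come out at each of them?

Barriers, taking the levels by name: keeping the structures of the saddle point and of the minima on both sides as B3LYP-D3(BJ)/def2-SVP gave them, the barrier in electronic energy above the separated molecules in the gas phase is 1.4 kcal/mol at B3LYP-D3(BJ)/def2-SVP, 5.0 kcal/mol at B3LYP-D3(BJ)/def2-TZVP, 11.4 kcal/mol at M06-2X/def2-TZVP and 3.0 kcal/mol at PBE0-D3(BJ)/def2-SVP.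

Reaction energies next, same order. At the geometry's own level the step has a reaction energy of -47.3 kcal/mol in electronic energy between the separate, relaxed molecules of the two sides at B3LYP-D3(BJ)/def2-SVP in the gas phase. With the other basis set on the same structures the result is a reaction energy of -42.8 kcal/mol in electronic energy between the separate, relaxed molecules of the two sides at B3LYP-D3(BJ)/def2-TZVP//B3LYP-D3(BJ)/def2-SVP in the gas phase. The third level in the list yields a reaction energy of -49.6 kcal/mol in electronic energy between the separate, relaxed molecules of the two sides at M06-2X/def2-TZVP//B3LYP-D3(BJ)/def2-SVP in the gas phase. For the fourth I note a reaction energy of -52.7 kcal/mol in electronic energy between the separate, relaxed molecules of the two sides at PBE0-D3(BJ)/def2-SVP//B3LYP-D3(BJ)/def2-SVP in the gas phase.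

Now the shifts of the barrier, again in that order. Set against B3LYP-D3(BJ)/def2-SVP, B3LYP-D3(BJ)/def2-TZVP//B3LYP-D3(BJ)/def2-SVP raises the barrier, counted from the separated molecules, by 3.6 kcal/mol, both in electronic energy in the gas phase. Set against B3LYP-D3(BJ)/def2-SVP, M06-2X/def2-TZVP//B3LYP-D3(BJ)/def2-SVP raises the barrier, counted from the separated molecules, by 10.0 kcal/mol, both in electronic energy in the gas phase. Set against B3LYP-D3(BJ)/def2-SVP, PBE0-D3(BJ)/def2-SVP//B3LYP-D3(BJ)/def2-SVP raises the barrier, counted from the separated molecules, by 1.6 kcal/mol, both in electronic energy in the gas phase.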